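`CC(=O)NC[C@@H]1CN(c2ccc([C:3](C)=[O:1])c(Br)c2)C(=O)O1.[MnH:4]<-1<-2(<-[C-]#[O+])(<-[NH:7](CC[P:5]1(C(C)C)C(C)C)CC[P:2]2(C(C)C)C(C)C)<-[C-]#[O+]`

The organic partner is an aryl methyl ketone: C3 carries O1 and a methyl group, a bromine sits on the ring carbon beside the acyl group, and the ring nitrogen para to that acyl group belongs to an oxazolidinone with an acetamidomethyl side chain. It is bound to a manganese hydride pincer complex, and the step reads as follows: `CC(=O)NC[C@@H]1CN(c2ccc([C:3](C)=[O:1])c(Br)c2)C(=O)O1.[MnH:4]<-1<-2(<-[C-]#[O+])(<-[NH:7](CC[P:5]1(C(C)C)C(C)C)CC[P:2]2(C(C)C)C(C)C)<-[C-]#[O+]>>CC(=O)NC[C@@H]1CN(c2ccc([C@@H:3](C)[O-:1])c(Br)c2)C(=O)O1.[Mn+:4]<-1<-2(<-[C-]#[O+])(<-[NH:7](CC[P:5]2(C(C)C)C(C)C)CC[P:2]1(C(C)C)C(C)C)<-[C-]#[O+]`. The two molecules make up one complex at the start. The origin of both energies and geometries is the neural network potential OrbMol v2. In the drawing an arrow marks a bond for which the ligand gives both electrons. At the start Mn4 holds two carbon monoxide ligands and an amine pincer with two diisopropylphosphino arms. The metal also carries H4, and H7 sits on N7. As drawn, the step is a hydride transfer from manganese to a carbonyl carbon, which gives an ion pair. As the drawing has it, C3-H4 forms, and Mn4-H4 breaks.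

The forecaster was given the drawing, the kind of step, the method and a note on the starting form, but no number. The forecaster judged H4 strongly hydridic, with the amine and both phosphine arms pushing electron density onto an electron-rich manganese and the two carbon monoxide ligands tempering this somewhat. It reasoned that H7 would hold the ketone in place by a hydrogen bond that tightens as charge gathers on O1, making the transfer outer-sphere and ligand-assisted while H7 stays on N7. It rated the ketone a moderately good acceptor, expecting the ortho bromine to turn the acyl group out of the ring plane and draw electron density from C3, with only weak donation from the carbamate nitrogen and modest crowding at C3. It granted that charge separation normally costs a great deal in the gas phase, but argued that Coulomb attraction, the short hydrogen bond from H7 and the vacant site on the metal would keep the alkoxide tightly paired with the cation, leaving the step moderately uphill. It concluded that a product higher in energy pointed to a fairly late saddle point, with the barrier only modestly above the product.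

OrbMol v2 was fitted to ωB97M-V/def2-TZVPD, and a small network taught at that level on similar steps corrected its electronic energies. All three points were calculated with paired spins, as a singlet. Zero-point energy is not part of the electronic energies, and a hydrogen moves in this step. Numbers mean gas-phase electronic energy, counted from the first minimum. The path makes a climb of 13.1 kcal/mol to the saddle point. Just one starting conformer and arrangement of the partners was followed. The step ends 8.6 kcal/mol above its start. That leaves a barrier that comes to 4.5 kcal/mol for the way back. On the barrier the forecaster named 14.0 kcal/mol, which is 0.9 kcal/mol too high. The guess of 8.0 kcal/mol for end minus start came out 0.6 kcal/mol too low.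

Turning to the geometry, at the saddle point C3-H4 comes to 1.64 Å, and at the transition state Mn4-H4 is 1.74 Å. The guess for C3-H4 at the saddle point, 1.50 Å, ended up 0.14 Å too short. For Mn4-H4 at the saddle point the forecast came to 1.78 Å, 0.04 Å too long. At the transition state O1···H7 measures 1.90 Å, and N7-H7 measures 1.03 Å at the saddle. O1-C3 is 1.24 Å at the saddle point. Mn4-N7 is 2.13 Å in the transition state, Mn4-P2 comes to 2.31 Å in the transition state. Mn4-P5 is 2.29 Å at the saddle point. No bond lengths are given for the start and the end, as too few were checked. The step ends at an ion pair, in which O1 is held by H7 on N7, and the drawing leaves it out, but at the end H4 is still held by Mn4 as well.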